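The first reaction is drawn as `N[O:2][CH3:10].C/[CH:7]=[CH:4]\O>>C[C@@H:7]([O:2]N)[C@H:4](O)[CH3:10]`, and the second reaction as `[H]/N=[CH:9]\OC(N)=O.O=[C:5]=[O:12]>>[H]/N=[C:9](\OC(N)=O)[C:5](=O)[OH:12]`. When methoxyamine adds across the double bond of an enol, and when a carbon-hydrogen bond of an imine adds across carbon dioxide, which of these two reactions has the higher barrier, and is the answer the same in electronic energy and in free energy?

The first reaction opens with methoxyamine. Its oxygen, O2, is bonded to an amino group and to the methyl carbon C10. The enol beside it has a carbon-carbon double bond between C4 and C7, with a hydroxyl group on C4 and a methyl group on C7. Each of these two carbons also bears one hydrogen.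

Now the bonds of that drawing. C10-O2 breaks, and the methyl group leaves the oxygen that held it. C10-C4 forms: the methyl group now stands on the carbon with the hydroxyl group. O2-C7 forms: the oxygen with its amino group now stands on the carbon that already bore a methyl group. C4-C7 drops to a single bond. At the transition state the reacting atoms C10, O2, C7 and C4 make up a ring of four atoms.

What stands at the end is a saturated chain of four carbons: C10, C4, C7 and the methyl carbon that C7 held from the start. The hydroxyl group stays on C4, and the amino group stays on O2; neither group appears among the bonds that change. The carbon-carbon double bond is gone, and C4 and C7 are drawn in the product as stereocentres, each with its configuration given.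

The second reaction opens with a small imine. Its carbon C9 bears the hydrogen H9, a double bond to a nitrogen with a hydrogen of its own, and an oxygen that leads on to a carbonyl carbon with an amino group. Beside it stands carbon dioxide, with the carbon C5 doubly bonded to O12 and to a second oxygen.

Here too the bonds can be read one by one. C9-H9 breaks, and C9 gives up its hydrogen. C5-C9 forms: the carbon of carbon dioxide now stands on the imine carbon. O12-H9 forms, and the hydrogen now sits on that oxygen. C5-O12 drops to a single bond, while the second oxygen on C5 keeps its double bond. At the transition state the reacting atoms C9, H9, O12 and C5 make up a ring of four atoms.

What stands at the end is a carboxylic acid group on C9. The double bond from C9 to nitrogen stays in the drawing, and so does the oxygen that leads to the carbonyl carbon with its amino group.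

The two drawings share a form. In each reaction two bonds form and one breaks, a single bond adds across a double bond, and the two atoms of the broken bond end up on the two atoms of that double bond. They part on what adds and on what it adds to. In the first reaction a carbon-oxygen bond adds across a carbon-carbon double bond; in the second reaction a carbon-hydrogen bond adds across a carbon-oxygen double bond. The first product has no double bond at all, and the second product has three: one to nitrogen and two to oxygen.

Placed side by side, one or more of the bonds that form or break in the second reaction end at a hydrogen atom, in the first reaction none does; both start from two molecules and end as one; the two are paired because their electronic barriers lie within 5.0 kcal/mol, their heavy atoms within three, they share no molecule and are not of one class.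

Each barrier is counted from the separated molecules; all stand at ωB97M-V/def2-TZVP on geometries from B3LYP-D3(BJ)/def2-SVP in the gas phase. Zero-point and thermal terms come from a frequency calculation at B3LYP-D3(BJ)/def2-SVP, at 298.15 K.

For the first reaction, in kcal/mol: 79.8 in electronic energy, 78.7 with zero-point energy, 78.1 as an enthalpy, 90.8 as a free energy (harmonic, 1 atm), 89.1 as a free energy (low modes after Grimme, 1 M).

The second reaction's barrier in kcal/mol: electronic energy 79.3; with zero-point energy 76.5; enthalpy 76.0; free energy (harmonic, 1 atm) 86.4; free energy (low modes after Grimme, 1 M) 85.0.

At 298.15 K a move of the standard state from 1 atm to 1 M takes 1.9 kcal/mol (RT ln 24.46) off both free-energy barriers: two molecules become one saddle point in each reaction. The low modes' treatment after Grimme moves the first reaction's barrier by +0.2 and the second's by +0.5 kcal/mol in the last step, apart from the standard state.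

In electronic energy the two barriers lie within 1.0 kcal/mol of each other; in free energy (low modes after Grimme, 1 M) the first reaction's is the higher by 4.1 kcal/mol.

Zero-point energy changes the first reaction's barrier less the second's by +1.7, the step to enthalpy by -0.1, the step to free energy by +2.3 and the last step by -0.3 kcal/mol: +3.6 kcal/mol in all, from +0.5 kcal/mol in electronic energy to +4.1 kcal/mol in free energy (low modes after Grimme, 1 M); a plus raises the first reaction's barrier against the second's.

The largest of the four parts is that of the step to free energy; that step leads in 42 of every 100 pairs of this kind (a hydrogen at the changing bonds in one reaction alone; both from two molecules to one) chosen as this one is, computed alike, in which one step leads at all.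

Going from enthalpy to free energy (harmonic, 1 atm) moves the first reaction's barrier by +12.7 and the second reaction's by +10.4 kcal/mol: the first reaction's step is the higher by 2.3 kcal/mol.

The first reaction's step from enthalpy to free energy (harmonic, 1 atm), +12.7 kcal/mol, by its parts: +10.6 from translation, +5.4 from rotation, -3.3 kcal/mol from vibrations.

Of the second reaction's step of +10.4 kcal/mol from enthalpy to free energy (harmonic, 1 atm), translation gives +10.8, rotation +3.1, the vibrations -3.5 kcal/mol.

The gap between the two steps comes from the motion of whole molecules (translation and rotation): 2.1 kcal/mol; in the vibrations the two steps differ by no more than 0.5 kcal/mol; the larger of the two differences comes from the motion of whole molecules in 82 of 100 pairs of this kind in which this step leads.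

In this pair, as in 67 of 100 of its kind, the lower zero-point step is that of the reaction with a hydrogen among the atoms whose bonds form or break; here every pair of the kind is counted, whichever step leads, and only the two zero-point steps are compared.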